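Bonds to make and break in `CC(C)(C)O/[CH:4]=[CH:3]/[CH2:7][O:5][CH:9]=[CH2:6]>>CC(C)(C)O[C@H:4]([CH2:6][CH:9]=[O:5])[CH:3]=[CH2:7]`: C6-C4 forms, O5-C7 breaks. One new carbon-carbon bond, one carbon-oxygen bond lost, and that is the whole list of bonds made or broken.

Walk the reactant along its chain, atom by atom. C4 carries the tert-butoxy group and a double bond to C3. C3 is joined to the methylene carbon C7, C7 to the ether oxygen O5, O5 to C9, and C9 has a double bond to the terminal methylene carbon C6. So the chain runs C4, C3, C7, O5, C9, C6, with a double bond at each end and O5 linking the two parts. C4 and C6 are the chain ends, and those are the two carbons that have to meet.

Now the valence bookkeeping. C4 takes C6 as a new neighbour, so C3-C4 drops to a single bond. C3 then pairs up with C7, which has parted from O5: C7-C3 rises to a double bond, and a vinyl group stands at C4. At the other end, C6-C9 drops to a single bond and C9-O5 rises to a double bond, which gives an aldehyde.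

The product is an open chain again: C4 now bears a hydrogen, the tert-butoxy group, that vinyl group and C6, and C6 leads on to the aldehyde carbon C9. C4 is a stereocentre as drawn. The tert-butoxy group rides along on C4, and none of its bonds is on the list.

All of this belongs to one step. At the saddle point the reacting atoms form a ring of six atoms, in the shape of a boat: C4, C3, C7, O5, C9, C6 and back to C4, and every bond of that ring is one of the bonds in change.

How high does that saddle point stand?

Each number in a solvent rests on single points at the gas-phase geometries, in electronic energy at B3LYP-D3(BJ)/def2-SVP, and is set against the gas phase; the barrier is counted from the minimum at the reactant end of the path; up to 0.5 kcal/mol counts as about the same. The calculation finds a barrier of 28.3 kcal/mol in the gas phase for this rearrangement. With the conductor-like model, acetonitrile lowers the barrier by 2.8 kcal/mol; toluene lowers it by 1.5 kcal/mol. With SMD, acetonitrile lowers the barrier by 2.6 kcal/mol; toluene lowers it by 1.6 kcal/mol. Which of the two continuum models is used, the conductor-like one or SMD, moves the barrier by no more than 0.5 kcal/mol for either solvent. Charges are IAO charges. The labelled atoms are the six of the chain as drawn, C4, C3, C7, O5, C9 and C6: at them C6-C4 forms, O5-C7 breaks, C9-O5 and C7-C3 rise to double bonds, and C6-C9 and C3-C4 drop to single bonds. The labelled atoms bear 0.33 e more charge, whatever its sign, at the transition state than at the reactant end of the path. Take 100 steps computed alike whose labelled atoms bear over 0.10 e more charge, signs aside, at the transition state: acetonitrile in the conductor-like model lowers the barrier in 64 of them, leaves it about the same in 20 and raises it in 16; this step is among the 64 with the lower barrier; in SMD acetonitrile lowers this step's barrier.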